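Look at the reaction on the board, and keep your eye on the labels: `Clc1ccc(/[CH:5]=[CH:3]/[CH2:9][O:1][CH:2]=[CH2:8])cc1>>Clc1ccc([C@@H:5]([CH2:8][CH:2]=[O:1])[CH:3]=[CH2:9])cc1`.

Start on the left and read along the chain. C5 carries the para-chlorophenyl ring and one hydrogen, and a double bond joins it to C3. C3 is bonded to the methylene carbon C9, and C9 bears the ether oxygen O1. On the other side of O1 sits C2, and a double bond joins C2 to the methylene end C8. What do you have, then? Two carbon-carbon double bonds, linked through a methylene group and an oxygen atom, with the aryl ring on one end of that chain.

Now read the right side. What has become of the ether? It is gone: O1 is the oxygen of an aldehyde group at C2, and C2 is bonded to C8. C8 has a new bond to C5. C3 and C9 make up a vinyl group on C5, with C9 as its methylene end.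

Which bonds must change to get you there? O1-C9 breaks and C8-C5 forms, and these cut the chain in the middle and join it at its two ends. The double bonds shift with them: C3-C5 drops to a single bond, C9-C3 rises to a double bond, C8-C2 drops to a single bond, and C2-O1 rises to a double bond. And the aryl ring? The ring and its chlorine stay as drawn, attached at C5 on both sides of the arrow.

Look once more at C5. In the product it carries four different groups: hydrogen, the aryl ring, C8 and C3. It is a stereocentre, drawn here with one definite hand.

What shape do the reacting atoms take at the saddle point? They form a ring of six atoms, and its shape is a boat.

Energies are electronic, at B3LYP-D3(BJ)/def2-SVP; the barrier is counted from the minimum at the reactant end of the path; each number in a solvent rests on single points at the gas-phase geometries and is set against the gas phase; 0.5 kcal/mol or less counts as about the same.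

The calculation finds a barrier of 30.5 kcal/mol in the gas phase for this step.

Acetonitrile lowers the barrier by 1.6 kcal/mol in the conductor-like model and lowers it by 1.0 kcal/mol in SMD.

Toluene lowers the barrier by 0.8 kcal/mol in the conductor-like model and lowers it by 0.6 kcal/mol in SMD.

In the conductor-like model the barrier comes out 0.8 kcal/mol lower in acetonitrile than in toluene.

Charges are IAO charges.

The labelled atoms are the chain atoms C5, C3, C9, O1, C2 and C8 as drawn: at them C8-C5 forms, O1-C9 breaks, C2-O1 and C9-C3 rise to double bonds, and C8-C2 and C3-C5 drop to single bonds.

At the transition state the labelled atoms bear 0.18 e more charge, signs aside, than at the reactant end of the path.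

In every 100 steps computed alike whose labelled atoms bear over 0.10 e more charge, signs aside, at the transition state, acetonitrile in the conductor-like model lowers the barrier in 64, raises it in 16 and leaves it about the same in 20: this step belongs to the 64 with the lower barrier; in SMD acetonitrile lowers this step's barrier.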